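Five atoms form the ring in which the bonds change, and the drawn reaction names them: `[CH:2]#[N+:4][NH-:5].O=[N+]([O-])c1ccc(C[C:6]#[CH:9])cc1>>O=[N+]([O-])c1ccc(C[c:6]2[cH:2][n:4][nH:5][cH:9]2)cc1`. The step drawn here, read from left to right, is a 1,3-dipolar cycloaddition of a nitrile imine to an alkyne.

Take the atoms one at a time. In `[CH:2]#[N+:4][NH-:5]`, C2 is a carbon with one hydrogen, joined by a triple bond to N4. N4 carries the formal positive charge and a single bond to N5. N5 carries one hydrogen and the formal negative charge. The chain of C2, N4 and N5 therefore has a carbon at one end and a nitrogen at the other, and these two ends are the atoms that take on new partners.

In `[CH:9]#[C:6]Cc1ccc([N+](=O)[O-])cc1`, C6 and C9 share a triple bond. C9 is the terminal carbon with its hydrogen. C6 carries the methylene group, and that group leads to a benzene ring with a nitro group opposite it. The benzene ring and the nitro group stay as drawn on both sides of the arrow.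

Two bonds form: C2-C6 and N5-C9. Neither exists in the reactants: C2 has no bond to C6, and N5 has no bond to C9. The alkyne contributes two ring atoms, C6 and C9, and the other partner contributes three, C2, N4 and N5. In the drawn product these atoms stand in one ring, the methylene group stays on C6, and N5 keeps its hydrogen.

For the path that leads there, unless the sentence names something else, read every energy as electronic energy at B3LYP-D3(BJ)/def2-SVP in the gas phase and every barrier as measured from the complex of the two partners. Likewise, charges are IAO charges and bond orders are Wiberg bond orders in the IAO basis.

Where does the transition state lie? The two forming bonds have made 18% of their change in bond order at the transition state, on average: by that measure (under 40% early, over 60% late) it is early; where it lies on the way, in per cent of the stretch, is another measure. Along the path, 23% of the stretch of the path in which the bonds change lies before the transition state.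

Look next at C2, C6, N5 and C9: the point at 24% of the stretch of the path in which the bonds change has an electronic energy at B3LYP-D3(BJ)/def2-SVP in the gas phase of 12.6 kcal/mol above the complex of the two partners, with 2.30 Å for C2-C6 (bond order 0.25), 2.38 Å for N5-C9 (0.23).

How high is the barrier? The calculation gives a barrier of 12.6 kcal/mol in electronic energy above the complex of the two partners at B3LYP-D3(BJ)/def2-SVP in the gas phase. Beside it stands a barrier of 14.0 kcal/mol in electronic energy above the complex of the two partners at ωB97M-V/def2-TZVP//B3LYP-D3(BJ)/def2-SVP in the gas phase.

The path has a single stage. What do C2, C6, N5 and C9 show towards the close of the stretch? The point at 97% of the stretch of the path in which the bonds change has an electronic energy at B3LYP-D3(BJ)/def2-SVP in the gas phase of 90.8 kcal/mol below the complex of the two partners, with 1.45 Å for C2-C6 (bond order 1.23), 1.47 Å for N5-C9 (1.17).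

The point at 97% of that stretch is not the path's end: its energy stands 12.3 kcal/mol above the minimum at the product end of the path. The step has a -103.1 kcal/mol reaction energy in electronic energy between the minima at the two ends of the path at B3LYP-D3(BJ)/def2-SVP in the gas phase.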